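`COc1cc[c:1](-[c:9]2[n:3][o:2][c:5](=O)[o:4]2)cc1>>COc1cc[c:1]([N:3]=[C:9]=[O:4])cc1.O=[C:5]=[O:2]`

`COC(=O)c1cc[c:1](-[c:9]2[n:3][o:2][c:5](=O)[o:4]2)cc1>>COC(=O)c1cc[c:1]([N:3]=[C:9]=[O:4])cc1.O=[C:5]=[O:2]`

As drawn, from left to right, either reaction is a loss of carbon dioxide from a dioxazolone to an isocyanate (the Lossen type).

The two structures differ at one place: the 4-methoxyphenyl member carries a methoxy group on its benzene ring, and the 4-(methoxycarbonyl)phenyl member carries a methoxycarbonyl group at the same ring position. Everything else in the two drawings is identical. Each reactant is a dioxazolone, a five-membered ring of two oxygen atoms, one nitrogen atom and two carbon atoms, with an aryl substituent on one of the ring carbons. In the labels of both members, C9 is bonded to N3 and O4 within the ring, N3 to O2, and O2 and O4 to C5, which also bears an exocyclic carbonyl oxygen. The benzene ring is attached to C9 through C1. In both reactions one bond forms and three break: C1-N3 forms, while C1-C9, N3-O2 and C5-O4 break. The aryl group thus leaves C9 and ends up on N3. The changed group stands on the ring carbon para to C1, three bonds from C1 along the ring. It occupies neither an atom that gains or loses a bond nor a position next to one. The products of each member are carbon dioxide, made of C5, O2 and the exocyclic oxygen, and an aryl isocyanate with the chain C1, N3, C9, O4, in which the para group stands unchanged.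

Which barrier is the lower is said only for gaps over 1.0 kcal/mol; a barrier means, for both members, the height above the reactant at its lowest located minimum; no structure is optimised anew in the solvent model: the geometries are the gas-phase ones; the numbers compared are electronic energies at B3LYP-D3(BJ)/def2-SVP.

In the gas phase the barrier is 41.5 kcal/mol for the 4-methoxyphenyl member and 42.6 kcal/mol for the 4-(methoxycarbonyl)phenyl member: the two lie 1.1 kcal/mol apart, and the 4-methoxyphenyl member has the lower barrier.

In a conductor-like polarizable continuum model of toluene one finds a barrier of 40.5 kcal/mol for the 4-methoxyphenyl member and of 42.4 kcal/mol for the 4-(methoxycarbonyl)phenyl member: the two lie 1.9 kcal/mol apart, and the 4-methoxyphenyl member has the lower barrier.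

Between the gas phase and the conductor-like model of toluene the two barriers move by -1.0 kcal/mol (the 4-methoxyphenyl member) and -0.2 kcal/mol (the 4-(methoxycarbonyl)phenyl member); the gap, the 4-(methoxycarbonyl)phenyl member's barrier less the 4-methoxyphenyl member's, goes from +1.1 kcal/mol to +1.9 kcal/mol: a move of 0.8 kcal/mol.

Across 269 counted pairs of 190 reactions in this class, a single barrier moves by a median of 0.4 kcal/mol, the gap of a pair by a median of 0.2 kcal/mol, signs left aside; eight of ten gaps stay within 0.5 kcal/mol; among the 63 pairs with a called gap in the gas phase the order is the same in the conductor-like model of toluene for 54, the other way round for none and too close to call for 9; the count takes in this pair too.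

Should a further pair of this class come up, the estimate of the gap in the conductor-like model of toluene is the gap in the gas phase, to within 0.5 kcal/mol in eight cases of ten; the barriers themselves move at least twice as far: 0.4 kcal/mol in the median against 0.2 kcal/mol; the 0.5 kcal/mol comes from the spread of the gaps' moves and says nothing of the error of the continuum model.

This pair's own move of the gap, 0.8 kcal/mol, lies beyond the 0.5 kcal/mol that covers eight cases of ten; and the order stands: the lower barrier is the 4-methoxyphenyl member's in the gas phase and in the conductor-like model of toluene.

How often such an estimate holds was counted on some computed cases of the class; for further cases it may hold less often.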